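`CC[S@@:2](=O)[O:9][CH2:4][C:6]#[C:8]c1ccoc1`

I start with the ring of atoms in which the bonds change. At the saddle point it has five members: S2, O9, C4, C6 and C8. Now the step as drawn: `CC[S@@:2](=O)[O:9][CH2:4][C:6]#[C:8]c1ccoc1>>CC[S:2](=O)(=[O:9])[C:8](c1ccoc1)=[C:6]=[CH2:4]`.

I read the left side. S2 carries an ethyl group, an oxo oxygen and O9. O9 sits on C4, a methylene carbon. C4 is joined to C6. C6 and C8 share a triple bond. C8 carries a furan ring.

Now the right side. S2 still carries the ethyl group and the oxo oxygen. It also holds C8. C8 keeps the furan ring. C4 has become a methylene end, doubly bonded to C6, and C6 is doubly bonded to C8.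

So I can name the changes. C8-S2 forms. C4-O9 breaks. C6-C4 rises to a double bond. O9-S2 rises to a double bond. C8-C6 goes from a triple bond to a double bond.

The step drawn here, read from left to right, is a [2,3] rearrangement of a propargyl sulfinate to an allenyl sulfone.

The saddle point and the minima on both sides were optimised at B3LYP-D3(BJ)/def2-SVP. Every other level here is a single point on those structures. Two questions stay open. How high is the barrier over this ring? How far does that number differ from level to level?

I need a convention for the energies: unless something else is named, barriers are counted from the reactant at its lowest located minimum and given in electronic energy, in the gas phase, at B3LYP-D3(BJ)/def2-SVP.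

I take the shifts one level at a time. I begin with PBE0-D3(BJ)/def2-SVP. In electronic energy in the gas phase, the change from B3LYP-D3(BJ)/def2-SVP to PBE0-D3(BJ)/def2-SVP//B3LYP-D3(BJ)/def2-SVP moves the barrier, counted from the reactant at its lowest located minimum, by 0.3 kcal/mol: the two values count as about the same. My next stop is PBE0-D3(BJ)/def2-TZVP. In electronic energy in the gas phase, the change from B3LYP-D3(BJ)/def2-SVP to PBE0-D3(BJ)/def2-TZVP//B3LYP-D3(BJ)/def2-SVP lowers the barrier, counted from the reactant at its lowest located minimum, by 5.6 kcal/mol. Now M06-2X/def2-TZVP. In electronic energy in the gas phase, the change from B3LYP-D3(BJ)/def2-SVP to M06-2X/def2-TZVP//B3LYP-D3(BJ)/def2-SVP raises the barrier, counted from the reactant at its lowest located minimum, by 2.1 kcal/mol. I end this round with ωB97X-D/def2-SVP. In electronic energy in the gas phase, the change from B3LYP-D3(BJ)/def2-SVP to ωB97X-D/def2-SVP//B3LYP-D3(BJ)/def2-SVP raises the barrier, counted from the reactant at its lowest located minimum, by 5.8 kcal/mol.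

Now I want the barriers themselves, in the same order. My starting point is a barrier of 35.1 kcal/mol in electronic energy above the reactant at its lowest located minimum at B3LYP-D3(BJ)/def2-SVP in the gas phase. I write down a barrier of 35.4 kcal/mol in electronic energy above the reactant at its lowest located minimum at PBE0-D3(BJ)/def2-SVP//B3LYP-D3(BJ)/def2-SVP in the gas phase. Beside it goes a barrier of 29.5 kcal/mol in electronic energy above the reactant at its lowest located minimum at PBE0-D3(BJ)/def2-TZVP//B3LYP-D3(BJ)/def2-SVP in the gas phase. Then comes a barrier of 37.2 kcal/mol in electronic energy above the reactant at its lowest located minimum at M06-2X/def2-TZVP//B3LYP-D3(BJ)/def2-SVP in the gas phase. The round closes with a barrier of 40.9 kcal/mol in electronic energy above the reactant at its lowest located minimum at ωB97X-D/def2-SVP//B3LYP-D3(BJ)/def2-SVP in the gas phase.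

One question remains. What separates the two ends of the step, level by level? I keep the same order. I start from a reaction energy of 0.3 kcal/mol in electronic energy between the reactant and the product, each at its lowest located minimum at B3LYP-D3(BJ)/def2-SVP in the gas phase. I note a reaction energy of -3.1 kcal/mol in electronic energy between the reactant and the product, each at its lowest located minimum at PBE0-D3(BJ)/def2-SVP//B3LYP-D3(BJ)/def2-SVP in the gas phase. Beside it I put a reaction energy of -15.9 kcal/mol in electronic energy between the reactant and the product, each at its lowest located minimum at PBE0-D3(BJ)/def2-TZVP//B3LYP-D3(BJ)/def2-SVP in the gas phase. Then I have a reaction energy of -8.8 kcal/mol in electronic energy between the reactant and the product, each at its lowest located minimum at M06-2X/def2-TZVP//B3LYP-D3(BJ)/def2-SVP in the gas phase. I finish with a reaction energy of -0.3 kcal/mol in electronic energy between the reactant and the product, each at its lowest located minimum at ωB97X-D/def2-SVP//B3LYP-D3(BJ)/def2-SVP in the gas phase.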